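Notes to self, starting from the drawing: `CC[C:3](=O)[O:6]/[CH:1]=[N:8]/c1ccc(C#N)cc1`. C3 is a carbonyl carbon carrying an ethyl group, and its single-bonded oxygen O6 links it to C1. C1 bears one hydrogen and is double-bonded to N8. N8 carries a benzene ring, and the ring has a cyano group in the para position. So an acyl carbon and an imine nitrogen sit on the two ends of a short chain through O6 and C1.

The whole step as drawn: `CC[C:3](=O)[O:6]/[CH:1]=[N:8]/c1ccc(C#N)cc1>>CC[C:3](=O)[N:8](c1ccc(C#N)cc1)[CH:1]=[O:6]`.

As drawn, from left to right, this step is a Mumm rearrangement.

Reading the two sides against each other, N8-C3 forms and O6-C3 breaks. C1-O6 rises to a double bond, and C1-N8 drops to a single bond. In the product N8 holds the ring, C3 with its ethyl group, and C1, which now carries its hydrogen and O6. The saddle point and the minima on both sides were optimised at B3LYP-D3(BJ)/def2-SVP in the gas phase. Every other level below is a single point on those optimised structures. Two things are open. How high is the barrier for taking C3 from O6 over to N8? And how far does that number differ from level to level?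

Convention for this page: unless the sentence names something else, read every energy as electronic energy at B3LYP-D3(BJ)/def2-SVP in the gas phase and every barrier as measured from the reactant at its lowest located minimum. My reference entry is a barrier of 22.1 kcal/mol at B3LYP-D3(BJ)/def2-SVP in the gas phase, in electronic energy, above the reactant at its lowest located minimum.

Now the single points, one functional after another and one basis set after another. The opening entry on the list is a barrier of 25.0 kcal/mol at B3LYP/def2-SVP//B3LYP-D3(BJ)/def2-SVP in the gas phase, in electronic energy, above the reactant at its lowest located minimum. Swapping the basis set once gives a barrier of 21.7 kcal/mol at B3LYP-D3(BJ)/6-31G(d)//B3LYP-D3(BJ)/def2-SVP in the gas phase, in electronic energy, above the reactant at its lowest located minimum. Swapping it again gives a barrier of 21.5 kcal/mol at B3LYP-D3(BJ)/def2-TZVP//B3LYP-D3(BJ)/def2-SVP in the gas phase, in electronic energy, above the reactant at its lowest located minimum. Two other functionals close the list. The first of them comes with a barrier of 27.4 kcal/mol at M06-2X/def2-TZVP//B3LYP-D3(BJ)/def2-SVP in the gas phase, in electronic energy, above the reactant at its lowest located minimum. The second comes with a barrier of 23.9 kcal/mol at ωB97X-D/6-311+G(d,p)//B3LYP-D3(BJ)/def2-SVP in the gas phase, in electronic energy, above the reactant at its lowest located minimum.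

Where does the product end up against the reactant? The reference entry here is a reaction energy of -11.7 kcal/mol at B3LYP-D3(BJ)/def2-SVP in the gas phase, in electronic energy, between the reactant and the product, each at its lowest located minimum. The opening single point gives a reaction energy of -8.0 kcal/mol at B3LYP/def2-SVP//B3LYP-D3(BJ)/def2-SVP in the gas phase, in electronic energy, between the reactant and the product, each at its lowest located minimum. The two basis-set swaps give a reaction energy of -10.4 kcal/mol at B3LYP-D3(BJ)/6-31G(d)//B3LYP-D3(BJ)/def2-SVP in the gas phase, in electronic energy, between the reactant and the product, each at its lowest located minimum and a reaction energy of -10.0 kcal/mol at B3LYP-D3(BJ)/def2-TZVP//B3LYP-D3(BJ)/def2-SVP in the gas phase, in electronic energy, between the reactant and the product, each at its lowest located minimum. The two other functionals give a reaction energy of -8.7 kcal/mol at M06-2X/def2-TZVP//B3LYP-D3(BJ)/def2-SVP in the gas phase, in electronic energy, between the reactant and the product, each at its lowest located minimum and a reaction energy of -12.8 kcal/mol at ωB97X-D/6-311+G(d,p)//B3LYP-D3(BJ)/def2-SVP in the gas phase, in electronic energy, between the reactant and the product, each at its lowest located minimum.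

Back to the barrier, and to what separates each entry from the reference, in the same order as above. For the opening entry, set against B3LYP-D3(BJ)/def2-SVP, B3LYP/def2-SVP//B3LYP-D3(BJ)/def2-SVP raises the barrier, counted from the reactant at its lowest located minimum, by 2.9 kcal/mol; both barriers are in electronic energy in the gas phase. For the first basis-set swap, set against B3LYP-D3(BJ)/def2-SVP, B3LYP-D3(BJ)/6-31G(d)//B3LYP-D3(BJ)/def2-SVP moves the barrier, counted from the reactant at its lowest located minimum, by 0.4 kcal/mol: the two values count as about the same; both barriers are in electronic energy in the gas phase. For the second swap, set against B3LYP-D3(BJ)/def2-SVP, B3LYP-D3(BJ)/def2-TZVP//B3LYP-D3(BJ)/def2-SVP moves the barrier, counted from the reactant at its lowest located minimum, by 0.6 kcal/mol: the two values count as about the same; both barriers are in electronic energy in the gas phase. Then the two other functionals, each on its own line in my notes. The first entry of that pair: set against B3LYP-D3(BJ)/def2-SVP, M06-2X/def2-TZVP//B3LYP-D3(BJ)/def2-SVP raises the barrier, counted from the reactant at its lowest located minimum, by 5.3 kcal/mol; both barriers are in electronic energy in the gas phase. And the second: set against B3LYP-D3(BJ)/def2-SVP, ωB97X-D/6-311+G(d,p)//B3LYP-D3(BJ)/def2-SVP raises the barrier, counted from the reactant at its lowest located minimum, by 1.8 kcal/mol; both barriers are in electronic energy in the gas phase.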